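Start with the groups you can see around the reacting atoms: `C/[N:4]=[C:8](\c1ccc(C(F)F)cc1)[N:3]=[N+:6]=[N-:5]>>C[n:4]1[c:8](-c2ccc(C(F)F)cc2)[n:3][n:6][n:5]1`. N4 bears a methyl group and is double-bonded to C8. C8 bears an aryl ring with a difluoromethyl group in the para position, and it also holds N3. From there runs the azide chain of N3, N6 and N5, with a formal positive charge on N6 and a formal negative charge on N5. What must change? N5 has to reach N4, and N4-N5 forms as the one new bond. On the right you see a five-membered ring. As drawn, from left to right, this step is an azide-tetrazole ring closure.

How hard should that be? The forecaster thought the substituents would matter only mildly. It expected the methyl on N4 to help slightly and the difluoromethyl group to act weakly through several bonds. The forecaster reasoned that the main cost would be bending the linear azide. It reasoned that part of the barrier would be conformational, since N4 and N5 would have to face each other. The forecaster expected a downhill step, since the product would trade a charge-separated azide for a neutral aromatic ring.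

To put numbers on this, fix the convention first: barriers are counted from the reactant at its lowest located minimum; unless something else is named they are given in electronic energy, in the gas phase, at ωB97M-V/def2-TZVP//B3LYP-D3(BJ)/def2-SVP. How high is the saddle point? The calculation gives a 13.8 kcal/mol barrier in electronic energy above the reactant at its lowest located minimum at ωB97M-V/def2-TZVP//B3LYP-D3(BJ)/def2-SVP in the gas phase. The blind forecast of 16.0 kcal/mol for the barrier in electronic energy above the reactant at its lowest located minimum at ωB97M-V/def2-TZVP//B3LYP-D3(BJ)/def2-SVP in the gas phase was 2.2 kcal/mol too high.

Now you can change the kind of energy. What does zero-point energy do? You get a 13.3 kcal/mol barrier in electronic energy with zero-point energy above the reactant at its lowest located minimum at ωB97M-V/def2-TZVP//B3LYP-D3(BJ)/def2-SVP in the gas phase. Enthalpy comes next, with a 12.9 kcal/mol barrier in enthalpy above the reactant at its lowest located minimum at ωB97M-V/def2-TZVP//B3LYP-D3(BJ)/def2-SVP in the gas phase. Free energy then stands as a 13.4 kcal/mol barrier in free energy (harmonic, 1 atm) above the reactant at its lowest located minimum at ωB97M-V/def2-TZVP//B3LYP-D3(BJ)/def2-SVP in the gas phase.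

What about the soft vibrations? The treatment of low modes after Grimme places each vibration's entropy between that of a harmonic oscillator and that of a free rotor, closer to the rotor the softer the vibration, while zero-point energy and enthalpy stay harmonic. With that treatment the climb comes out as a 13.5 kcal/mol barrier in free energy (low modes after Grimme, 1 atm) above the reactant at its lowest located minimum at ωB97M-V/def2-TZVP//B3LYP-D3(BJ)/def2-SVP in the gas phase.

The standard state remains. The harmonic treatment now gives a 13.4 kcal/mol barrier in free energy (harmonic, 1 M) above the reactant at its lowest located minimum at ωB97M-V/def2-TZVP//B3LYP-D3(BJ)/def2-SVP in the gas phase. The Grimme treatment gives a 13.5 kcal/mol barrier in free energy (low modes after Grimme, 1 M) above the reactant at its lowest located minimum at ωB97M-V/def2-TZVP//B3LYP-D3(BJ)/def2-SVP in the gas phase.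

Where does the step lead? The step has a reaction energy in electronic energy between the minima at the two ends of the path at B3LYP-D3(BJ)/def2-SVP in the gas phase that comes to -18.0 kcal/mol. It also has a reaction energy in electronic energy between the minima at the two ends of the path at ωB97M-V/def2-TZVP//B3LYP-D3(BJ)/def2-SVP in the gas phase that comes to -23.3 kcal/mol. The calculation also finds a reaction energy in electronic energy between the separate, relaxed molecules of the two sides at ωB97M-V/def2-TZVP//B3LYP-D3(BJ)/def2-SVP in the gas phase that comes to -23.3 kcal/mol. The blind forecast of -20.0 kcal/mol for the reaction energy in electronic energy between the separate, relaxed molecules of the two sides at ωB97M-V/def2-TZVP//B3LYP-D3(BJ)/def2-SVP in the gas phase was 3.3 kcal/mol too high.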